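`c1ccc([N-:3][N+:4]#[CH:9])cc1.FC(F)(F)C[C:2]#[CH:7]>>FC(F)(F)C[c:2]1[n:3](-c2ccccc2)[n:4][cH:9][cH:7]1`

`c1ccc([N-:3][N+:4]#[CH:9])cc1.CCOC[C:2]#[CH:7]>>CCOC[c:2]1[n:3](-c2ccccc2)[n:4][cH:9][cH:7]1`

One class holds both reactions shown: taken from left to right as drawn, either one is a 1,3-dipolar cycloaddition of a nitrile imine to an alkyne.

The trifluoromethyl member and the ethoxy member share one left-hand molecule, the nitrile imine, in which N3 carries the phenyl ring and a formal negative charge, N4 carries a formal positive charge, and C9, bearing a hydrogen, is triple-bonded to N4. Beside it on the left-hand side of each reaction stands a terminal alkyne: C7 bears a hydrogen, C2 bears a methylene group, and C7-C2 is a triple bond. The right-hand side of each reaction is one neutral molecule with a ring of five atoms: C2, N3, N4, C9 and C7. Two bonds form, the same two in both members: C9-C7 joins the two hydrogen-bearing carbons, and N3-C2 joins the nitrogen with the phenyl ring to the alkyne carbon with the methylene group. Both triple bonds are gone, with C9-N4 and C7-C2 now drawn as ring bonds, and both formal charges are gone as well.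

The one group that is changed stands on the methylene carbon: a trifluoromethyl group in the trifluoromethyl member, and an ethoxy group, bonded through its oxygen, in the ethoxy member. On the left-hand side, the methylene carbon lies next to C2, and the changed group lies further off, one atom removed from C2. On the right-hand side, it has that same place, with C2 now a ring atom bonded to N3.

A difference of 1.0 kcal/mol or less is too close to call; above that, the lower reaction energy is the more negative or less positive one; neither the kind of energy nor the medium changes: each number is an electronic reaction energy in the gas phase; a reaction energy is, for both members, the difference between the separate, relaxed molecules of the two sides, left-hand side subtracted from right-hand side; structures are not part of the comparison: reactants and products are those optimised at B3LYP-D3(BJ)/def2-SVP for both levels.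

At B3LYP-D3(BJ)/def2-SVP the reaction energy of the trifluoromethyl member is -109.5 kcal/mol and that of the ethoxy member -111.2 kcal/mol, so that the ethoxy member lies 1.7 kcal/mol lower.

At ωB97M-V/def2-TZVP, -110.9 kcal/mol is computed as the reaction energy of the trifluoromethyl member, -112.2 kcal/mol as that of the ethoxy member: a difference of 1.3 kcal/mol, and the ethoxy member lies lower.

The difference, the ethoxy member's reaction energy less the trifluoromethyl member's, is what a formal exchange would cost or give: the ethoxy member's reaction forwards together with the trifluoromethyl member's backwards.

The shifts from B3LYP-D3(BJ)/def2-SVP to ωB97M-V/def2-TZVP are -1.4 kcal/mol (the trifluoromethyl member) and -1.0 kcal/mol (the ethoxy member); the difference was -1.7 kcal/mol and becomes -1.3 kcal/mol: a change of 0.4 kcal/mol.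

In this class, where 190 pairs of 199 reactions are counted, signs aside, the median is 2.0 kcal/mol for a reaction energy's shift and 0.4 kcal/mol for a difference's change, and 1.1 kcal/mol bounds the change in eight pairs out of ten; of 136 pairs with a lower member at B3LYP-D3(BJ)/def2-SVP, that member is still the lower at ωB97M-V/def2-TZVP in 126, the other one in none, and the call is too close in 10; the pairs counted for the class include this pair.

For a pair of the class that was not counted, take the difference as it stands at B3LYP-D3(BJ)/def2-SVP and use that value at ωB97M-V/def2-TZVP: eight pairs out of ten stay within 1.1 kcal/mol; in 126 of the 136 ranked pairs the lower member stays the same; a difference changes by 0.4 kcal/mol in the median, a reaction energy on its own shifts by 2.0 kcal/mol: at least twice as much; the 1.1 kcal/mol reflects how the differences scatter, not how accurate either level is.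

This pair: a change of 0.4 kcal/mol in the difference, within the 1.1 kcal/mol that covers eight pairs in ten; and the ethoxy member keeps the lower reaction energy from B3LYP-D3(BJ)/def2-SVP to ωB97M-V/def2-TZVP.

How often such an estimate holds was counted on some computed cases of the class; for further cases it may hold less often.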